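The bonds to make and to break come straight off this reaction: `C/[N+:6]([CH2-:8])=[CH:7]/C#N.C/[CH:2]=[CH:1]/C=O>>C[N:6]1[CH2:8][C@@H:1](C=O)[C@H:2](C)[C@@H:7]1C#N`. Which bonds have to be made? Two: C7-C2 and C8-C1 form. Which have to go? No bond breaks outright, but C2-C1 and N6-C7 each drop to a single bond.

Now take the partners in turn. The left one, `C/[N+:6]([CH2-:8])=[CH:7]/C#N`, is a chain of three atoms, C8, N6 and C7, with a methyl group on N6 and a cyano group on C7. What charges are drawn? N6 bears the formal plus and C8, a methylene end, bears the formal minus. The other partner, `C/[CH:2]=[CH:1]/C=O`, has a methyl group on C2 and a formyl group on C1. So each end of the chain meets one alkene carbon: C7 meets C2, and C8 meets C1.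

What comes out? You get `C[C@H:2]1[C@H:1](C=O)[CH2:8][N:6](C)[C@H:7]1C#N`, a five-membered ring of N6, C8, C1, C2 and C7, with no formal charges left. Where does the formyl group end up? On C1, the ring neighbour of C8. And the cyano group? On C7, between N6 and C2. The methyl group on C2 stands between those two substituted carbons, and N6 keeps its own methyl group. As drawn, C1, C2 and C7 each carry a stereo mark, while C8 stays a methylene carbon.

How many steps do you need? One: C7-C2 and C8-C1 form in the same step, and its transition state has the endo shape, with the formyl group s-cis to the C2-C1 double bond. So how high is the barrier to that saddle point?

No structure was relaxed in a solvent: each number there rests on single points at the gas-phase geometries and is set against the gas phase; energies are electronic, at B3LYP-D3(BJ)/def2-SVP, the barrier counted from the complex of the two partners; 0.5 kcal/mol or less counts as about the same. For this step the calculation gives a barrier of 3.9 kcal/mol in the gas phase. In the conductor-like model acetonitrile lowers the barrier by 0.4 kcal/mol and toluene lowers it by 0.2 kcal/mol: both count as about the same as in the gas phase. In SMD acetonitrile lowers the barrier by 0.1 kcal/mol and toluene raises it by 0.2 kcal/mol: both count as about the same as in the gas phase. Which of the two continuum models is used, the conductor-like one or SMD, moves the barrier by no more than 0.5 kcal/mol for either solvent. Charges are IAO charges. The labelled atoms are the two alkene carbons C1 and C2 and the three chain atoms C8, N6 and C7: C7-C2 and C8-C1 form at them, C2-C1 and N6-C7 each drop to a single bond, and C8-N6 is drawn single on both sides. Signs aside, the labelled atoms bear 0.14 e less charge at the transition state than at the reactant end of the path. In every 100 steps computed alike whose labelled atoms bear over 0.10 e less charge, signs aside, at the transition state, acetonitrile in the conductor-like model lowers the barrier in 31, raises it in 32 and leaves it about the same in 37: this step belongs to the 37 with about the same barrier; in SMD acetonitrile leaves this step's barrier about the same.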